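The bonds to make in `Fc1cccc([N:9]=[N+:5]=[N-:1])c1.FC(F)(F)C[C:6]#[CH:8]>>Fc1cccc(-[n:9]2[n:5][n:1][cH:8][c:6]2CC(F)(F)F)c1` are two, N9-C6 and N1-C8, and no atom leaves either molecule. N9 is the azide nitrogen on the fluorophenyl ring, and N1 is the terminal nitrogen of the azide chain. C6 is the alkyne carbon that carries the trifluoroethyl side chain, and C8 is the alkyne carbon with the hydrogen. C6-C8 starts as the triple bond of the alkyne and N5-N1 as part of the azide chain; in the product both are bonds of the new ring. The product is a five-membered ring of three nitrogens and two carbons, with the aryl group on one nitrogen and the side chain on the neighbouring carbon.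

The step drawn here, read from left to right, is a 1,3-dipolar cycloaddition of an azide to an alkyne.

What I want from a calculation is the cost of getting from those two molecules to the saddle point. That saddle point and the minima on both sides were optimised at B3LYP-D3(BJ)/def2-SVP, and every other level here is a single point on those geometries. How much does the barrier depend on the level named beside it? How high is it at each level? And where does the reaction energy come out?

Here the level is B3LYP-D3(BJ)/def2-SVP in the gas phase, energies are told in electronic energy and a barrier is measured from the separated molecules, save where something else is named.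

Shifts first, one level at a time, for this one saddle point. With B3LYP-D3(BJ)/def2-SVP as the reference, M06-2X/6-311+G(d,p)//B3LYP-D3(BJ)/def2-SVP gives a barrier, counted from the separated molecules, that is 5.9 kcal/mol higher, in electronic energy in the gas phase. The next name to try is ωB97M-V/def2-TZVP. With B3LYP-D3(BJ)/def2-SVP as the reference, ωB97M-V/def2-TZVP//B3LYP-D3(BJ)/def2-SVP gives a barrier, counted from the separated molecules, that is 6.0 kcal/mol higher, in electronic energy in the gas phase. Then comes ωB97X-D/def2-SVP. With B3LYP-D3(BJ)/def2-SVP as the reference, ωB97X-D/def2-SVP//B3LYP-D3(BJ)/def2-SVP gives a barrier, counted from the separated molecules, that is 4.1 kcal/mol higher, in electronic energy in the gas phase.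

Now the barriers themselves, the figures a chemist sees quoted. The reference figure is a 13.5 kcal/mol barrier in electronic energy above the separated molecules at B3LYP-D3(BJ)/def2-SVP in the gas phase. Next in the same order stands a 19.4 kcal/mol barrier in electronic energy above the separated molecules at M06-2X/6-311+G(d,p)//B3LYP-D3(BJ)/def2-SVP in the gas phase. After it the calculation has a 19.5 kcal/mol barrier in electronic energy above the separated molecules at ωB97M-V/def2-TZVP//B3LYP-D3(BJ)/def2-SVP in the gas phase. The last of the four is a 17.6 kcal/mol barrier in electronic energy above the separated molecules at ωB97X-D/def2-SVP//B3LYP-D3(BJ)/def2-SVP in the gas phase.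

That leaves the other end of the step, the finished ring against the azide and the alkyne. The reference level gives a reaction energy that comes to -71.6 kcal/mol in electronic energy between the separate, relaxed molecules of the two sides at B3LYP-D3(BJ)/def2-SVP in the gas phase. Next stands a reaction energy that comes to -70.1 kcal/mol in electronic energy between the separate, relaxed molecules of the two sides at M06-2X/6-311+G(d,p)//B3LYP-D3(BJ)/def2-SVP in the gas phase. Then comes a reaction energy that comes to -71.1 kcal/mol in electronic energy between the separate, relaxed molecules of the two sides at ωB97M-V/def2-TZVP//B3LYP-D3(BJ)/def2-SVP in the gas phase. The last entry is a reaction energy that comes to -78.4 kcal/mol in electronic energy between the separate, relaxed molecules of the two sides at ωB97X-D/def2-SVP//B3LYP-D3(BJ)/def2-SVP in the gas phase.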